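`C/[N+:5]([CH2-:8])=[CH:9]\C#N.C[C:2](C#N)=[CH2:3]`

Exam question: C9-C3 and C8-C2 have to be made in `C/[N+:5]([CH2-:8])=[CH:9]\C#N.C[C:2](C#N)=[CH2:3]>>C[N:5]1[CH2:8][C@:2](C)(C#N)[CH2:3][C@H:9]1C#N`; what has to be broken, and what margin belongs on a further step of the same class?

The step drawn here, read from left to right, is a 1,3-dipolar cycloaddition of an azomethine ylide to an alkene.

Answer: the left side holds two molecules. The ylide has N5 at its middle, with the formal positive charge and a methyl group. One end of the ylide is C8, a methylene carbon with the formal negative charge; the other end is C9, which is double-bonded to N5 and bears one hydrogen and a cyano group. The alkene has its double bond between C2 and C3: C2 bears a methyl group and a cyano group, and C3 is a methylene end. The right side holds one neutral molecule, a five-membered ring of N5, C8, C2, C3 and C9 with no double bond in it. C9-C3 forms as one new bond and C8-C2 forms as the other. C3-C2 drops to a single bond, and the double bond from N5 to C9 becomes a single bond as well. The drawing shows no pair of bonded atoms coming apart. C2 and C9 are drawn as stereocentres in the product.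

One set of geometries, optimised at B3LYP-D3(BJ)/def2-SVP, serves both levels; the energies are electronic, in the gas phase; a reaction energy is the difference between the separate, relaxed molecules of the two sides. From B3LYP-D3(BJ)/def2-SVP to ωB97M-V/def2-TZVP this step's reaction energy goes from -54.0 kcal/mol to -63.0 kcal/mol: the reaction energy shifts by -9.0 kcal/mol. Among the 449 steps counted for this class, shifts run from -8.5 kcal/mol to -5.0 kcal/mol in eight cases of ten, with a median of -6.9 kcal/mol; this step, one of those counted, lies under that span. On a further step of the class, its reaction energy at B3LYP-D3(BJ)/def2-SVP less 6.9 kcal/mol stands for the one at ωB97M-V/def2-TZVP; 1.9 kcal/mol is the margin (how far that span reaches from its median); what the margin covers is the shift's spread among the counted steps, not the error of either level. Applied to this step, the rule turns -54.0 kcal/mol into -60.9 kcal/mol (less 6.9 kcal/mol); the value computed at ωB97M-V/def2-TZVP is -63.0 kcal/mol; the difference, 2.1 kcal/mol, is outside the margin.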